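The question is how high the barrier of the step below stands, and what its reaction energy is, at each of six levels of theory.

In `C=CC[N+:3](=[CH2:5])[O-:8].COB(OC)[CH:4]=[CH2:6]>>C=CC[N:3]1[CH2:5][C@@H:4](B(OC)OC)[CH2:6][O:8]1`, N3 on the left carries an allyl group and O8, which bears the negative charge, and a double bond joins N3 to the methylene carbon C5. On the other molecule C4 carries a dimethoxyboryl group, and C6 is a bare methylene end. C5-C4 forms and O8-C6 forms, while C5-N3 drops to a single bond and C4-C6 drops to a single bond. The drawn product is a five-membered ring of N3, C5, C4, C6 and O8, with the boryl group on C4 and the allyl group on N3.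

The step drawn here, read from left to right, is a 1,3-dipolar cycloaddition of a nitrone to an alkene.

The saddle point and the minima on both sides were optimised at B3LYP-D3(BJ)/def2-SVP, and each further level named below is a single point on those geometries. At the saddle point the reacting atoms form a ring of five atoms, and its shape is exo. How high is the barrier at the level of the geometries, what is the reaction energy there, and what values do the other levels give for this one saddle point?

Energies are given in electronic energy at B3LYP-D3(BJ)/def2-SVP in the gas phase and a barrier is counted from the separated molecules, unless something else is named. The calculation gives the step a barrier of 4.0 kcal/mol at B3LYP-D3(BJ)/def2-SVP in the gas phase, in electronic energy, above the separated molecules. For the reaction as a whole it finds a -29.8 kcal/mol reaction energy at B3LYP-D3(BJ)/def2-SVP in the gas phase, in electronic energy, between the separate, relaxed molecules of the two sides.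

What does PBE0-D3(BJ)/def2-SVP give, with the basis set kept? The step has a barrier of 2.5 kcal/mol at PBE0-D3(BJ)/def2-SVP//B3LYP-D3(BJ)/def2-SVP in the gas phase, in electronic energy, above the separated molecules. The reaction comes with a -37.6 kcal/mol reaction energy at PBE0-D3(BJ)/def2-SVP//B3LYP-D3(BJ)/def2-SVP in the gas phase, in electronic energy, between the separate, relaxed molecules of the two sides. From B3LYP-D3(BJ)/def2-SVP to PBE0-D3(BJ)/def2-SVP//B3LYP-D3(BJ)/def2-SVP the barrier, counted from the separated molecules, falls by 1.5 kcal/mol; both barriers are in electronic energy in the gas phase.

The basis set stays once more for ωB97X-D/def2-SVP. This single point puts before the step a barrier of 6.1 kcal/mol at ωB97X-D/def2-SVP//B3LYP-D3(BJ)/def2-SVP in the gas phase, in electronic energy, above the separated molecules. Across the reaction stands a -37.1 kcal/mol reaction energy at ωB97X-D/def2-SVP//B3LYP-D3(BJ)/def2-SVP in the gas phase, in electronic energy, between the separate, relaxed molecules of the two sides. From B3LYP-D3(BJ)/def2-SVP to ωB97X-D/def2-SVP//B3LYP-D3(BJ)/def2-SVP the barrier, counted from the separated molecules, rises by 2.1 kcal/mol; both barriers are in electronic energy in the gas phase.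

What happens when that functional is kept and the basis set is exchanged, as in ωB97X-D/def2-TZVP? The step then has a barrier of 10.6 kcal/mol at ωB97X-D/def2-TZVP//B3LYP-D3(BJ)/def2-SVP in the gas phase, in electronic energy, above the separated molecules. The reaction carries a -30.8 kcal/mol reaction energy at ωB97X-D/def2-TZVP//B3LYP-D3(BJ)/def2-SVP in the gas phase, in electronic energy, between the separate, relaxed molecules of the two sides. From B3LYP-D3(BJ)/def2-SVP to ωB97X-D/def2-TZVP//B3LYP-D3(BJ)/def2-SVP the barrier, counted from the separated molecules, rises by 6.6 kcal/mol; both barriers are in electronic energy in the gas phase.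

On that same basis set stands ωB97M-V/def2-TZVP. The calculation assigns the step a barrier of 9.0 kcal/mol at ωB97M-V/def2-TZVP//B3LYP-D3(BJ)/def2-SVP in the gas phase, in electronic energy, above the separated molecules. With it goes a -33.2 kcal/mol reaction energy at ωB97M-V/def2-TZVP//B3LYP-D3(BJ)/def2-SVP in the gas phase, in electronic energy, between the separate, relaxed molecules of the two sides. From B3LYP-D3(BJ)/def2-SVP to ωB97M-V/def2-TZVP//B3LYP-D3(BJ)/def2-SVP the barrier, counted from the separated molecules, rises by 5.0 kcal/mol; both barriers are in electronic energy in the gas phase.

There remains M06-2X/6-31G(d), which has a functional and a basis set of its own among these levels. The step here has a barrier of 4.8 kcal/mol at M06-2X/6-31G(d)//B3LYP-D3(BJ)/def2-SVP in the gas phase, in electronic energy, above the separated molecules. The reaction comes with a -40.6 kcal/mol reaction energy at M06-2X/6-31G(d)//B3LYP-D3(BJ)/def2-SVP in the gas phase, in electronic energy, between the separate, relaxed molecules of the two sides. From B3LYP-D3(BJ)/def2-SVP to M06-2X/6-31G(d)//B3LYP-D3(BJ)/def2-SVP the barrier, counted from the separated molecules, moves by 0.8 kcal/mol: the two values count as about the same; both barriers are in electronic energy in the gas phase.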